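Two bonds have to be made in `Br[C:4]#[N+:3][O-:6].c1ccc([C:9](c2ccccc2)=[S:5])cc1>>Br[C:4]1=[N:3][O:6][C:9](c2ccccc2)(c2ccccc2)[S:5]1`: C4-S5 and O6-C9. Nothing breaks outright, yet S5-C9 drops to a single bond, and C4-N3 is drawn triple on the left and double on the right. The step drawn here, read from left to right, is a 1,3-dipolar cycloaddition of a nitrile oxide to a thiocarbonyl group. Partner A is `[O-:6][N+:3]#[C:4]Br`, which bears N3, C4 and O6, and partner B is `[S:5]=[C:9](c1ccccc1)c1ccccc1`, which bears S5 and C9. Bromine sits on C4, and two phenyl groups sit on C9, the carbon that has to take up O6. The drawn product is a ring of five atoms.

What has to be known before anything else? Do the new bonds arise in a single passage, or does an intermediate lie between them? Along the path the bonds change in one stage. That leaves their sequence, and any talk of bonds needs a convention: bond orders are Wiberg bond orders in the IAO basis and charges are IAO charges, at B3LYP-D3(BJ)/def2-SVP. Along the path C4-S5 changes before O6-C9.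

How wide are the two gaps at the saddle point? The optimised structure has lengths of 2.39 Å for C4-S5 and 2.73 Å for O6-C9 at the transition state. The product end of the path has a C4-S5 distance of 1.76 Å at the product end of the path and an O6-C9 distance of 1.43 Å. Distances alone leave open how far each bond has come. C4-S5 stands at 28% of its change in bond order at the transition state, and O6-C9 stands at 11% of its change in bond order. How much of the old multiple bonds remains there? The same structure carries a bond order of 1.54 for S5-C9 and a bond order of 2.07 for C4-N3. And where between the two ends of the path does this point lie? The saddle point is early.

Which partner gives electrons? Partner B has given up 0.10 e of charge at the transition state, and partner A has taken up 0.10 e of charge at the transition state.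

The remaining questions concern energy, and here too the terms must be plain: energies are given in free energy (low modes after Grimme, 1 M) at ωB97M-V/def2-TZVP//B3LYP-D3(BJ)/def2-SVP in the gas phase and a barrier is counted from the complex of the two partners, unless something else is named. What does it cost to bend each partner into shape? The electronic distortion energy of partner B at B3LYP-D3(BJ)/def2-SVP in the gas phase, 0.7 kcal/mol, is smaller than that of partner A, 10.1 kcal/mol. The partners in contact show an electronic interaction energy of -12.5 kcal/mol between the two distorted partners at the transition state at B3LYP-D3(BJ)/def2-SVP in the gas phase. How high is the climb? The calculation finds an 11.6 kcal/mol barrier at ωB97M-V/def2-TZVP//B3LYP-D3(BJ)/def2-SVP in the gas phase, in free energy (low modes after Grimme, 1 M), above the complex of the two partners. Where does the step end? The path closes with a -38.8 kcal/mol reaction energy at ωB97M-V/def2-TZVP//B3LYP-D3(BJ)/def2-SVP in the gas phase, in free energy (low modes after Grimme, 1 M), between the minima at the two ends of the path.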